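I start with the bonds in `FC(F)(F)/[CH:4]=[CH:6]/[CH:9]=[O:5].C1CC[C:1](=[CH2:2])C1>>FC(F)(F)[C@H:4]1[CH:6]=[CH:9][O:5][CH2:2][C:1]12CCCC2`. C4-C1 has to be made, and O5-C2 has to be made. C4-C6 drops to a single bond, C9-O5 drops to a single bond and C1-C2 drops to a single bond. C6-C9 rises to a double bond. The trifluoromethyl group stays on C4. The five-membered ring of the alkene stays whole, with C1 as its spiro centre in the product. A new six-membered ring closes through C1, C2, O5, C9, C6 and C4.

As drawn, from left to right, this step is a hetero-Diels-Alder reaction of a heterodiene with an alkene.

I need the top of the path, and the saddle point and the minima on both sides were optimised at B3LYP-D3(BJ)/def2-SVP. Every other level I take up is a single point on those geometries. How high is the barrier at each level? How far does each number sit from the one at the level of the geometry?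

Unless the sentence names something else, read every energy as electronic energy at B3LYP-D3(BJ)/def2-SVP in the gas phase and every barrier as measured from the separated molecules.

I fix my reference now: the calculation gives a barrier of 21.3 kcal/mol in electronic energy above the separated molecules at B3LYP-D3(BJ)/def2-SVP in the gas phase. The step as a whole carries a -34.4 kcal/mol reaction energy in electronic energy between the separate, relaxed molecules of the two sides at B3LYP-D3(BJ)/def2-SVP in the gas phase.

Now I go one level after another. I keep the basis set and take B3LYP/def2-SVP. It brings a barrier of 32.1 kcal/mol in electronic energy above the separated molecules at B3LYP/def2-SVP//B3LYP-D3(BJ)/def2-SVP in the gas phase. From B3LYP-D3(BJ)/def2-SVP to B3LYP/def2-SVP//B3LYP-D3(BJ)/def2-SVP the barrier, counted from the separated molecules, rises by 10.8 kcal/mol; both barriers are in electronic energy in the gas phase. Beside that barrier I note a -23.7 kcal/mol reaction energy in electronic energy between the separate, relaxed molecules of the two sides at B3LYP/def2-SVP//B3LYP-D3(BJ)/def2-SVP in the gas phase.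

Next I change the basis set as well and take PBE0-D3(BJ)/def2-TZVP. Here the calculation arrives at a barrier of 26.2 kcal/mol in electronic energy above the separated molecules at PBE0-D3(BJ)/def2-TZVP//B3LYP-D3(BJ)/def2-SVP in the gas phase. From B3LYP-D3(BJ)/def2-SVP to PBE0-D3(BJ)/def2-TZVP//B3LYP-D3(BJ)/def2-SVP the barrier, counted from the separated molecules, rises by 4.9 kcal/mol; both barriers are in electronic energy in the gas phase. For the whole step I write down a -34.8 kcal/mol reaction energy in electronic energy between the separate, relaxed molecules of the two sides at PBE0-D3(BJ)/def2-TZVP//B3LYP-D3(BJ)/def2-SVP in the gas phase.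

Two levels remain, on that same basis set. I take ωB97M-V/def2-TZVP now. Its computed climb comes as a barrier of 30.8 kcal/mol in electronic energy above the separated molecules at ωB97M-V/def2-TZVP//B3LYP-D3(BJ)/def2-SVP in the gas phase. From B3LYP-D3(BJ)/def2-SVP to ωB97M-V/def2-TZVP//B3LYP-D3(BJ)/def2-SVP the barrier, counted from the separated molecules, rises by 9.5 kcal/mol; both barriers are in electronic energy in the gas phase. I pair that with a -33.6 kcal/mol reaction energy in electronic energy between the separate, relaxed molecules of the two sides at ωB97M-V/def2-TZVP//B3LYP-D3(BJ)/def2-SVP in the gas phase.

My final stop is ωB97X-D/def2-TZVP. It yields a barrier of 32.6 kcal/mol in electronic energy above the separated molecules at ωB97X-D/def2-TZVP//B3LYP-D3(BJ)/def2-SVP in the gas phase. From B3LYP-D3(BJ)/def2-SVP to ωB97X-D/def2-TZVP//B3LYP-D3(BJ)/def2-SVP the barrier, counted from the separated molecules, rises by 11.3 kcal/mol; both barriers are in electronic energy in the gas phase. The step closes with a -31.1 kcal/mol reaction energy in electronic energy between the separate, relaxed molecules of the two sides at ωB97X-D/def2-TZVP//B3LYP-D3(BJ)/def2-SVP in the gas phase.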